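Bonds to make and break for `[CH:9]#[N+:2][NH-:8].CC(C)C[CH:3]=[CH2:7]>>CC(C)C[C@H:3]1[CH:9]=[N:2][NH:8][CH2:7]1`: C9-C3 forms, N8-C7 forms, C3-C7 drops to a single bond, and C9-N2 drops from the triple bond as drawn to a double bond. As drawn, no bond is lost outright: every atom of both partners ends up in the one product. N2-N8 is drawn single on both sides, so the drawing alone gives it no change.

The left-hand partner is a chain of three atoms, C9, N2, N8. C9 carries one hydrogen and is triply bonded to N2. N2 bears the formal plus charge and has no hydrogen. N8 bears the formal minus charge and carries one hydrogen. The two ends of the chain, C9 and N8, take on new neighbours, and N2 in the middle takes on none.

The other partner is a terminal alkene. C7 is the bare methylene end, and C3 is the inner alkene carbon, which bears the isobutyl group. The two partners can meet two ways round; the one drawn joins C9 to the carbon with the isobutyl group and N8 to the methylene end.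

Now count the ring in the product: C3, C9, N2, N8, C7 and back to C3, five atoms. Its one double bond is C9-N2, N8 keeps its hydrogen, and both formal charges are gone. C3 is now a stereocentre, drawn as a single configuration, with the isobutyl group and one hydrogen on it.

All of this is one step through one saddle point, where the reacting atoms form a ring of five atoms. How high does that saddle point stand?

Energies are electronic, at B3LYP-D3(BJ)/def2-SVP; the barrier is counted from the complex of the two partners; each number in a solvent rests on single points at the gas-phase geometries and is set against the gas phase; 0.5 kcal/mol or less counts as about the same. For this ring closure the calculation finds a barrier of 10.9 kcal/mol in the gas phase. In the conductor-like model acetonitrile raises the barrier by 1.1 kcal/mol and toluene raises it by 0.6 kcal/mol. In SMD acetonitrile raises the barrier by 0.4 kcal/mol and toluene leaves it unchanged to the tenth of a kcal/mol: both count as about the same as in the gas phase. For acetonitrile SMD leaves the barrier 0.7 kcal/mol below the conductor-like model's, the larger of the two gaps between the models. The charges are IAO charges. The labelled atoms are C9, N2 and N8 of the chain and C3 and C7 of the alkene unit: at them C9-C3 and N8-C7 form, C9-N2 drops from triple to double as drawn, C3-C7 drops to a single bond, and N2-N8 is drawn single on both sides. At the transition state the labelled atoms bear 0.19 e less charge, signs aside, than at the reactant end of the path. Take 100 steps computed alike whose labelled atoms bear over 0.10 e less charge, signs aside, at the transition state: acetonitrile in the conductor-like model lowers the barrier in 31 of them, leaves it about the same in 35 and raises it in 34; this step is among the 34 with the higher barrier; in SMD acetonitrile leaves this step's barrier about the same.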